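The cyclopentyl member: `C/[C:2](C1CCCC1)=[S+:5]\[O-:8].FC(F)(F)[C:3]#[CH:6]>>C[C@:2]1(C2CCCC2)[S:5][O:8][CH:6]=[C:3]1C(F)(F)F`

The 4-methoxyphenyl member: `COc1ccc(/[C:2](C)=[S+:5]/[O-:8])cc1.FC(F)(F)[C:3]#[CH:6]>>COc1ccc([C@:2]2(C)[S:5][O:8][CH:6]=[C:3]2C(F)(F)F)cc1`

The two reactions shown share their class: either one, taken from left to right as drawn, is a 1,3-dipolar cycloaddition of a sulfine (a thiocarbonyl oxide) to an alkyne.

One group separates the two: C2 of the cyclopentyl member bears a cyclopentyl group, C2 of the 4-methoxyphenyl member a 4-methoxyphenyl group. On the left-hand side of each reaction stand two molecules. One is the sulfine, with C2 double-bonded to S5, a positive charge on S5, a negative charge on O8, and a methyl group beside the varied group on C2. The other is the alkyne, with C3 and C6 joined by a triple bond, the trifluoromethyl group on C3 and a hydrogen on C6. On the right-hand side of each stands one neutral molecule, built on a five-membered ring of C2, S5, O8, C6 and C3.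

Two bonds are new there: C2-C3 forms and O8-C6 forms, and these close the ring. C2-S5 drops to a single bond, C3-C6 drops to a double bond, and the charges on S5 and O8 are gone. C2 now holds four different groups: methyl, the varied group, S5 and C3.

The varied group stands on C2 on both sides, directly on an atom whose bonds change. In the cyclopentyl member, a carbon of the saturated ring is bonded to C2. In the 4-methoxyphenyl member, a carbon of the benzene ring is bonded to C2, and the methoxy group stands on the ring carbon opposite that one.

Structures are not part of the comparison: reactants and products are those optimised at B3LYP-D3(BJ)/def2-SVP for both levels; lower means further towards the negative; at 1.0 kcal/mol or less apart, two reaction energies are too close to call; the four reaction energies are electronic energies, computed for the gas phase; a reaction energy is, for both members, the difference between the separate, relaxed molecules of the two sides, left-hand side subtracted from right-hand side.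

For the reaction energy at B3LYP/def2-SVP the calculation returns -62.7 kcal/mol for the cyclopentyl member and -55.4 kcal/mol for the 4-methoxyphenyl member; the cyclopentyl member's reaction energy is the lower of the two, by 7.3 kcal/mol.

The cyclopentyl member's reaction energy at B3LYP-D3(BJ)/def2-SVP amounts to -71.9 kcal/mol, the 4-methoxyphenyl member's to -64.2 kcal/mol, so that the cyclopentyl member lies 7.7 kcal/mol lower.

Run the 4-methoxyphenyl member's reaction forwards and the cyclopentyl member's backwards, on paper: the energy of that exchange is the 4-methoxyphenyl member's reaction energy less the cyclopentyl member's.

As the level changes, the cyclopentyl member's reaction energy shifts by -9.2 kcal/mol, the 4-methoxyphenyl member's by -8.8 kcal/mol; the difference reads +7.3 kcal/mol at B3LYP/def2-SVP and +7.7 kcal/mol at B3LYP-D3(BJ)/def2-SVP and so changes by 0.4 kcal/mol.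

For 566 pairs from 461 reactions of the class, a reaction energy shifts by 8.4 kcal/mol in the median, a difference by 0.7 kcal/mol (sizes only); eight in ten differences change by 1.3 kcal/mol at most; 429 pairs can be ranked at B3LYP/def2-SVP, and at B3LYP-D3(BJ)/def2-SVP the ranking is unchanged in 390, reversed in 1 and lost, as too close, in 38; that count includes this pair.

Given a further pair from this class, the difference at B3LYP/def2-SVP serves as the estimate at B3LYP-D3(BJ)/def2-SVP, to within 1.3 kcal/mol eight times out of ten; the lower member stays the lower in 390 of 429 pairs that can be ranked; the 0.7 kcal/mol of a difference compares with 8.4 kcal/mol for a reaction energy on its own: at least double; agreement between the two settings is counted; the accuracy of either level is a separate matter.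

This pair: a change of 0.4 kcal/mol in the difference, within the 1.3 kcal/mol that covers eight pairs in ten; the cyclopentyl member stays the lower member, at B3LYP/def2-SVP and at B3LYP-D3(BJ)/def2-SVP.

How often such an estimate holds was counted on some computed cases of the class; for further cases it may hold less often.

The def2-SVP basis is too small for the bonds of oxidised sulfur. With the geometries unchanged, a better level, ωB97M-V/def2-TZVP, gives reaction energies of -59.2 kcal/mol for the cyclopentyl member and -54.1 kcal/mol for the 4-methoxyphenyl member.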